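At the reactant end of the path lie two partners, a sulfine and an alkene, and the step that joins them is `CC(C)/[C:6](C)=[S+:7]/[O-:4].COC(=O)[CH:3]=[CH2:2]>>COC(=O)[C@H:3]1[C@@:6](C)(C(C)C)[S:7][O:4][CH2:2]1`. As drawn, from left to right, this step is a 1,3-dipolar cycloaddition of a sulfine (a thiocarbonyl oxide) to an alkene. In the sulfine, C6 carries a methyl group and an isopropyl group and is double-bonded to S7. S7 bears a formal positive charge and is singly bonded to O4, which bears a formal negative charge, so C6, S7 and O4 make a chain of three atoms with C6 and O4 at its two ends. In the alkene, C3 carries the methyl ester group and is double-bonded to C2, a methylene end. Each end of the chain has an alkene carbon to reach: the drawn product joins C6 to C3 and O4 to C2. Two bonds form, C6-C3 and O4-C2. C6-S7 drops to a single bond, and C3-C2 drops to a single bond as well. C3, C6, S7, O4 and C2 make up a ring of five atoms in the drawn product, with the ester group on C3 and the methyl and isopropyl groups on C6. The drawn product carries no formal charges, and S7 stands between C6 and O4 in the ring.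

What the structures leave open is the path between them. Where along the path does the transition state lie, and how high does it stand above the complex of the two partners? How many stages does the path have? Do the two new bonds change together or one after the other? And how much energy separates the two ends of the path?

Energies and bond orders are needed to follow that path. What follows is electronic energy at B3LYP-D3(BJ)/def2-SVP in the gas phase wherever nothing else is named, with each barrier counted from the complex of the two partners. The charges are IAO charges and the bond orders are of Wiberg's kind, in the IAO basis. Along the path the atoms to watch are C6 and C3, which are to be joined, and O4 and C2, which are to be joined as well. A point on the climb shows where these atoms stand. 26% into the stretch of the path in which the bonds change, the electronic energy at B3LYP-D3(BJ)/def2-SVP in the gas phase stands at 11.5 kcal/mol above the complex of the two partners; C6-C3 is 2.63 Å long (bond order 0.11), O4-C2 is 2.16 Å long (0.22).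

The next place to look is the saddle point, the top of the climb between the two ends. The transition state comes at 47% of the stretch of the path in which the bonds change, and judged by how far the bond changes have come, the transition state is central. Its height is the barrier of the step. The calculation finds a barrier in electronic energy above the complex of the two partners at B3LYP-D3(BJ)/def2-SVP in the gas phase that comes to 16.0 kcal/mol. Beside it stands a barrier in electronic energy above the complex of the two partners at ωB97M-V/def2-TZVP//B3LYP-D3(BJ)/def2-SVP in the gas phase that comes to 24.0 kcal/mol.

The next question concerns the two new bonds, each traced along the stretch in which the bonds change. C6-C3 is half changed at 61% of the stretch of the path in which the bonds change, and O4-C2 is half changed at 47% of that stretch. The number of stages comes next. The path runs in one stage.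

The remaining look goes to the new bonds near the close of that stretch, where C6-C3 and O4-C2 are again the distances to read. 98% into the stretch of the path in which the bonds change, the electronic energy at B3LYP-D3(BJ)/def2-SVP in the gas phase stands at 13.6 kcal/mol below the complex of the two partners; C6-C3 is 1.77 Å long (bond order 0.87), O4-C2 is 1.44 Å long (0.95). The point at 98% of that stretch is not the path's end: its energy stands 12.9 kcal/mol above the minimum at the product end of the path. The calculation gives a reaction energy of -26.5 kcal/mol in electronic energy between the minima at the two ends of the path at B3LYP-D3(BJ)/def2-SVP in the gas phase. Oxidised sulfur needs a larger basis than def2-SVP. This step's reaction energy is better taken from ωB97M-V/def2-TZVP, which on the same geometries gives -22.1 kcal/mol.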